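`CS[C:2](=[S:5])[O:4][CH2:3][CH2:7]CC#N>>CS[C:2]([SH:5])=[O:4].N#CC[CH:7]=[CH2:3]`

`CS[C:2](=[S:5])[O:4][CH2:3][CH2:7]C[Si](C)(C)C>>CS[C:2]([SH:5])=[O:4].C[Si](C)(C)C[CH:7]=[CH2:3]`

Each of the two reactions drawn here, read from left to right, is a Chugaev elimination.

One group is all that separates these two molecules: C7 carries a cyanomethyl group in the cyanomethyl member and a (trimethylsilyl)methyl group in the (trimethylsilyl)methyl member. Each starting material is a xanthate. Its thiocarbonyl carbon C2 holds a methylthio group, the double-bonded sulfur S5 and the oxygen O4. From O4 the chain runs through the methylene carbon C3 to C7, which also bears the hydrogen H7. The varied group therefore stands directly on an atom that gives up a bond, and its own methylene carbon links C7 to the cyano group in one member and to the trimethylsilyl group in the other.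

In both reactions S5 takes H7 from C7: H7-S5 forms, while H7-C7 and C3-O4 break. C7-C3 rises to a double bond, O4-C2 rises to a double bond, and C2-S5 drops to a single bond. At the transition state H7, S5, C2, O4, C3 and C7 form a ring of six atoms. One product is common to both members: C2 bears a carbonyl oxygen, the methylthio group and S5 with the former H7 on it. The other is a terminal alkene with C3 as its methylene end: allyl cyanide from the cyanomethyl member, allyltrimethylsilane from the (trimethylsilyl)methyl member.

The kind of energy and the level stay the same throughout: electronic energy, at B3LYP-D3(BJ)/def2-SVP; a gap is called only where it is larger than 1.0 kcal/mol; either member's barrier starts from the reactant at its lowest located minimum; the energies in both media rest on the geometries optimised in the gas phase.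

In the gas phase one finds a barrier of 41.0 kcal/mol for the cyanomethyl member and of 40.1 kcal/mol for the (trimethylsilyl)methyl member; the gap, 0.9 kcal/mol, is too close to call.

The cyanomethyl member's barrier stands at 40.4 kcal/mol and the (trimethylsilyl)methyl member's at 39.1 kcal/mol in a conductor-like polarizable continuum model of toluene: the two lie 1.3 kcal/mol apart, and the (trimethylsilyl)methyl member has the lower barrier.

The cyanomethyl member's barrier moves by -0.6 kcal/mol from the gas phase to the conductor-like model of toluene, the (trimethylsilyl)methyl member's by -1.0 kcal/mol: the gap (the (trimethylsilyl)methyl member's barrier less the cyanomethyl member's) goes from -0.9 kcal/mol to -1.3 kcal/mol and so moves by 0.4 kcal/mol.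

Over 119 counted pairs, made of 134 reactions of this class, a single barrier moves by a median of 0.8 kcal/mol, the gap of a pair by a median of 0.3 kcal/mol, signs left aside; eight of ten gaps stay within 0.6 kcal/mol; of the 86 pairs with a called gap in the gas phase the order is the same in the conductor-like model of toluene for 80, the other way round for none and too close to call for 6; this pair is one of those counted.

Where a further pair of the class comes in, the gap in the conductor-like model of toluene is estimated as the gap in the gas phase, plus or minus 0.6 kcal/mol in eight cases of ten; the barriers themselves move at least twice as far: 0.8 kcal/mol in the median against 0.3 kcal/mol; none of these numbers says how accurate the continuum model is.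

This pair's own move of the gap, 0.4 kcal/mol, lies within the 0.6 kcal/mol that covers eight cases of ten; in the gas phase the two are too close to call; in the conductor-like model of toluene the (trimethylsilyl)methyl member has the lower barrier.

How often such an estimate holds was counted on some computed cases of the class; for further cases it may hold less often.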